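`C[C:6](C)=[N+:7]=[N-:8].C/[CH:4]=[CH:9]/C>>C[C:6]1(C)[N:7]=[N:8][C@H:9](C)[C@H:4]1C`

`C[C:6](C)=[N+:7]=[N-:8].C/[CH:4]=[CH:9]/CO>>C[C:6]1(C)[N:7]=[N:8][C@@H:9](CO)[C@@H:4]1C`

Read from left to right, both reactions drawn here are of one class: each is a 1,3-dipolar cycloaddition of a diazo compound to an alkene.

Same in both: the diazo compound. C6 carries two methyl groups and connects to the chain of N7 and N8, with a formal plus charge on N7 and a formal minus charge on N8. The alkene partner in each case is a chain of four carbons with C4 and C9 as its two middle atoms, joined by a double bond drawn trans, and C4 carries a methyl group. Two bonds form, the same two in each reaction: C6-C4 forms, and N8-C9 forms. No bond is drawn as breaking. C4-C9 drops to a single bond, and C6-N7 drops to a single bond. The one change is the group on C9: a methyl group in the methyl member, a hydroxymethyl group in the hydroxymethyl member. That group sits directly on a reacting atom, the one that takes the new bond to N8. The oxygen of the hydroxymethyl group stands one carbon away from C9 and takes part in neither new bond. Each product is a five-membered ring of C6, N7, N8, C9 and C4, with a double bond between the two nitrogens. Every substituent stays on its carbon, and C4 and C9 are stereocentres in both products.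

Both kinds of energy are computed on one set of geometries, optimised at B3LYP-D3(BJ)/def2-SVP, with the harmonic frequencies from there; at 1.0 kcal/mol or less a gap counts as too close to call; both members' barriers are counted from the separated molecules; the level and the medium stay the same throughout: B3LYP-D3(BJ)/def2-SVP, in the gas phase; a zero-point-corrected energy holds the electronic energy and the zero-point energy of the harmonic vibrations.

In electronic energy, the methyl member has a barrier of 12.2 kcal/mol and the hydroxymethyl member one of 9.8 kcal/mol: the hydroxymethyl member has the lower barrier, by 2.4 kcal/mol.

The barriers in the zero-point-corrected energy are 13.8 kcal/mol for the methyl member and 11.5 kcal/mol for the hydroxymethyl member, a gap of 2.3 kcal/mol with the hydroxymethyl member as the lower.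

From electronic energy to the zero-point-corrected energy the methyl member's barrier moves by +1.6 kcal/mol and the hydroxymethyl member's by +1.7 kcal/mol; the gap between the two, counted as the hydroxymethyl member's barrier less the methyl member's, changes from -2.4 kcal/mol to -2.3 kcal/mol, by 0.1 kcal/mol.

Over 122 counted pairs, made of 139 reactions of this class, 1.9 kcal/mol is the median size of a barrier's move and 0.2 kcal/mol that of a gap's; eight of ten gaps move by 0.3 kcal/mol or less; among the 102 pairs with a called gap in electronic energy the order is the same in the zero-point-corrected energy for 102, the other way round for none and too close to call for none; this pair is one of those counted.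

With a further pair of the class in view, the estimate of the gap in the zero-point-corrected energy is the gap in electronic energy, to within 0.3 kcal/mol in eight cases of ten; the barriers themselves move at least twice as far: 1.9 kcal/mol in the median against 0.2 kcal/mol; how true the harmonic treatment is lies outside these numbers.

This pair's gap moves by 0.1 kcal/mol, within the allowance of 0.3 kcal/mol; the order of the two holds, with the hydroxymethyl member the lower in electronic energy as in the zero-point-corrected energy.

How often such an estimate holds was counted on some computed cases of the class; for further cases it may hold less often.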